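As drawn, the azide `CS(=O)(=O)[N:2]=[N+:1]=[N-:3]` carries a methanesulfonyl group on N2, one end of its chain of three nitrogen atoms, with N1 in the middle and N3 at the terminal position. In the alkyne `C[C:9]#[C:8]c1cccc(C#N)c1`, a triple bond joins C8 and C9: C9 bears a methyl group, and C8 bears a phenyl ring with a cyano group at the meta position. The whole reaction reads `CS(=O)(=O)[N:2]=[N+:1]=[N-:3].C[C:9]#[C:8]c1cccc(C#N)c1>>CS(=O)(=O)[n:2]1[n:1][n:3][c:9](C)[c:8]1-c1cccc(C#N)c1`. The step drawn here, read from left to right, is a 1,3-dipolar cycloaddition of an azide to an alkyne.

The azide chain is drawn with a double bond from N1 to each of its neighbours, a positive formal charge on N1 and a negative formal charge on N3. The labels pair the ends of the two reacting units: N2 with C8, and N3 with C9. Two bonds form, N2-C8 and N3-C9, and no bond breaks. The sulfonyl-bearing nitrogen is therefore joined to the aryl-bearing carbon, and the terminal nitrogen to the methyl-bearing carbon. The cyano group holds a second triple bond in the alkyne partner; it stands apart from the reacting atoms and is drawn unchanged on both sides.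

The product `C[c:9]1[n:3][n:1][n:2](S(C)(=O)=O)[c:8]1-c1cccc(C#N)c1` has a new five-membered ring of three nitrogen atoms and two carbon atoms, and it carries no formal charges. Within that ring, the methanesulfonyl group on N2 stands next to the aryl group on C8, and the methyl group stands on C9 beside N3.

Barriers from the separated molecules, in electronic energy, in the gas phase, on geometries optimised at B3LYP-D3(BJ)/def2-SVP. Between B3LYP/def2-SVP and B3LYP-D3(BJ)/def2-SVP this step's barrier moves by -9.7 kcal/mol: from 24.2 kcal/mol to 14.5 kcal/mol. Its class, 131 steps computed alike, has a median of -6.6 kcal/mol for that change, with eight of ten from -8.0 kcal/mol to -5.2 kcal/mol: this step lies under the lower end of that span. A next step of this class computed alike: its barrier at B3LYP/def2-SVP plus the class's median, give or take 1.4 kcal/mol, is what to expect at B3LYP-D3(BJ)/def2-SVP: it held in eight of ten or more of these steps. For this step the sum did not come within the allowance: 17.6 kcal/mol, 3.1 kcal/mol from its barrier at B3LYP-D3(BJ)/def2-SVP; without the median added the miss is 9.7 kcal/mol; this step is one of the 131 steps counted.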